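`CCC(=O)C[S:2]CC.C[C:1](=[O:5])[O:3][OH:8]`

Take the sulfide partner first, and read what the drawing gives you. Atom S2 carries two carbon chains: an ethyl group on one side and, on the other, a methylene group that leads straight to a ketone carbonyl. Now turn to the peracid. You will see that O8 is the outer oxygen of the peroxide unit. It bears H8 and is joined to O3, and O3 is bonded to C1. That same C1 also carries a methyl group and the doubly bonded O5.

Here is the step as drawn: `CCC(=O)C[S:2]CC.C[C:1](=[O:5])[O:3][OH:8]>>CCC(=O)C[S@:2](CC)=[O:8].C[C:1]([OH:5])=[O:3]`. The step drawn here, read from left to right, is an oxidation of a sulfide or thiophene at sulfur by a peracid. The barrier is computed for the neutral sulfide and the neutral peracid in the gas phase, so it gives no rate, and this step alone does not show how a sulfide compares with its sulfoxide.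

Now compare the two sides, atom by atom. On the right, O8 stands on S2, and the former H8 stands on O5. So two bonds form, S2-O8 and H8-O5, and two break, O8-H8 and O8-O3. At the carbon, O3-C1 gains double-bond character and C1-O5 drops to a single bond. Two things are open for you at this stage: the place of the transition state on the path, and the order in which the bonds change.

Let us walk the path from the reactant end, and you need two conventions for that. Energies are given in electronic energy at B3LYP-D3(BJ)/def2-SVP in the gas phase and a barrier is counted from the complex of the two partners, unless something else is named. Also, by bond order is meant the Wiberg bond order in the IAO basis, by charge the IAO charge. O8 is the atom to watch, as it is the one atom that stands in three of the changing bonds. What do you find around O8? At 27% of the stretch of the path in which the bonds change, the electronic energy at B3LYP-D3(BJ)/def2-SVP in the gas phase is 11.6 kcal/mol above the complex of the two partners, with S2-O8 at 2.28 Å (bond order 0.33), H8-O5 at 1.70 Å (0.12), O8-H8 at 1.00 Å (0.74), O8-O3 at 1.72 Å (0.63).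

How high is the barrier? The calculation gives a 12.1 kcal/mol barrier at B3LYP-D3(BJ)/def2-SVP in the gas phase, in electronic energy, above the complex of the two partners. Beside it stands a 20.0 kcal/mol barrier at ωB97M-V/def2-TZVP//B3LYP-D3(BJ)/def2-SVP in the gas phase, in electronic energy, above the complex of the two partners.

Where does the transition state lie? 36% of the stretch of the path in which the bonds change lies before the transition state. At the transition state the four forming and breaking bonds stand, on average, at 25% of their change in bond order; under 40% counts as early and over 60% as late, so it is early; the per cent of the stretch measures something else, the place on the way.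

Do the bonds change together or one after the other? Along the path S2-O8 changes before H8-O5, and along the path O8-H8 lags behind O8-O3. For the pair at H8, along the path H8-O5 and O8-H8 change together. Along the path the bonds change in one stage.

Now move on to H8, the atom that O8 gives up and O5 takes over. What has become of it? At 99% of the stretch of the path in which the bonds change, the electronic energy at B3LYP-D3(BJ)/def2-SVP in the gas phase is 19.5 kcal/mol below the complex of the two partners, with S2-O8 at 1.63 Å (bond order 1.06), H8-O5 at 1.08 Å (0.62), O8-H8 at 1.48 Å (0.23), O8-O3 at 2.32 Å (0.03). From the point at 99% of that stretch the energy has 25.2 kcal/mol yet to fall to the minimum at the product end of the path. Next comes a -44.7 kcal/mol reaction energy at B3LYP-D3(BJ)/def2-SVP in the gas phase, in electronic energy, between the minima at the two ends of the path. A basis as small as def2-SVP describes oxidised sulfur poorly. With the geometries unchanged, a better level, ωB97M-V/def2-TZVP, gives this step a reaction energy of -53.3 kcal/mol.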